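`CC(C)(C)[C:9](=[O:3])[N-:6][N+:2]#[C:7]c1ccco1`

I start with the groups on the reacting atoms. A tert-butyl group sits on C9, and a furan ring sits on C7, as the reaction shows: `CC(C)(C)[C:9](=[O:3])[N-:6][N+:2]#[C:7]c1ccco1>>CC(C)(C)[c:9]1[o:3][c:7](-c2ccco2)[n:2][n:6]1`. C9 also carries O3 through a double bond, and it is bonded to N6. N6 bears a formal negative charge. N2 bears a formal positive charge and is triple-bonded to C7. I trace the chain now: O3, C9, N6, N2, C7. That makes five atoms in a row, with O3 at one end and C7 at the other.

As drawn, from left to right, this step is a ring closure of an N-acyl nitrile imine to a 1,3,4-oxadiazole.

The new bond is C7-O3. The product has a five-membered ring made of O3, C9, N6, N2 and C7. C9-O3 drops to a single bond in the drawn product, N2-C7 drops from a triple to a double bond, and N6-C9 gains double-bond character.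

Now I fix my questions. How high is the saddle point on the way to this ring? How much energy separates the open chain from the ring? And what does each level say for these two quantities?

The saddle point and the minima on both sides were optimised at B3LYP-D3(BJ)/def2-SVP, and every other level here is a single point on those geometries. I settle the convention now: unless the sentence names something else, read every energy as electronic energy at B3LYP-D3(BJ)/def2-SVP in the gas phase and every barrier as measured from the reactant at its lowest located minimum.

I begin at the geometry's own level. The ring closure has a barrier of 5.9 kcal/mol at B3LYP-D3(BJ)/def2-SVP in the gas phase, in electronic energy, above the reactant at its lowest located minimum. The step as a whole comes to a -31.6 kcal/mol reaction energy at B3LYP-D3(BJ)/def2-SVP in the gas phase, in electronic energy, between the reactant and the product, each at its lowest located minimum. That is my reference pair.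

My next move is to keep the geometries and change only the basis set. This gives a barrier of 3.3 kcal/mol at B3LYP-D3(BJ)/6-31G(d)//B3LYP-D3(BJ)/def2-SVP in the gas phase, in electronic energy, above the reactant at its lowest located minimum. For the step as a whole I write down a -35.6 kcal/mol reaction energy at B3LYP-D3(BJ)/6-31G(d)//B3LYP-D3(BJ)/def2-SVP in the gas phase, in electronic energy, between the reactant and the product, each at its lowest located minimum. Going from B3LYP-D3(BJ)/def2-SVP to B3LYP-D3(BJ)/6-31G(d)//B3LYP-D3(BJ)/def2-SVP, in electronic energy in the gas phase, lowers the barrier, counted from the reactant at its lowest located minimum, by 2.6 kcal/mol.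

Now I take another functional with another basis set. The saddle point stands at a barrier of 6.9 kcal/mol at M06-2X/6-311+G(d,p)//B3LYP-D3(BJ)/def2-SVP in the gas phase, in electronic energy, above the reactant at its lowest located minimum. The ring closure comes with a -39.2 kcal/mol reaction energy at M06-2X/6-311+G(d,p)//B3LYP-D3(BJ)/def2-SVP in the gas phase, in electronic energy, between the reactant and the product, each at its lowest located minimum.

One more functional remains, again with its own basis set. Here the ring closure has a barrier of 3.6 kcal/mol at ωB97M-V/def2-TZVP//B3LYP-D3(BJ)/def2-SVP in the gas phase, in electronic energy, above the reactant at its lowest located minimum. The step as a whole comes to a -42.3 kcal/mol reaction energy at ωB97M-V/def2-TZVP//B3LYP-D3(BJ)/def2-SVP in the gas phase, in electronic energy, between the reactant and the product, each at its lowest located minimum. Going from B3LYP-D3(BJ)/def2-SVP to ωB97M-V/def2-TZVP//B3LYP-D3(BJ)/def2-SVP, in electronic energy in the gas phase, lowers the barrier, counted from the reactant at its lowest located minimum, by 2.3 kcal/mol.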